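`C/[N+:5]([CH2-:3])=[CH:7]\[C:6](C)=O.Br[C:4]#[CH:9]>>C[N:5]1[CH2:3][C:4](Br)=[CH:9][C@@H:7]1[C:6](C)=O`

`C/[N+:5]([CH2-:3])=[CH:7]\[C:6](C)=[O:2].FC(F)(F)[C:4]#[CH:9]>>C[N:5]1[CH2:3][C:4](C(F)(F)F)=[CH:9][C@@H:7]1[C:6](C)=[O:2]`

Taken from left to right as drawn, the one reaction is a 1,3-dipolar cycloaddition of an azomethine ylide to an alkyne and so is the other.

The bromo member and the trifluoromethyl member start from the same azomethine ylide: the methylene carbon C3, with the formal negative charge, sits on N5, which carries a methyl group and the formal positive charge and is double-bonded to C7, and C7 carries an acetyl group through C6. The other molecule on the left-hand side is an alkyne, C4 triple-bonded to C9, with a hydrogen on C9. On the right-hand side of each reaction stands one neutral molecule, with a five-membered ring of N5, C3, C4, C9 and C7. Two bonds are new there: C7-C9 and C3-C4. No pair of atoms bonded on the left-hand side has lost its bond altogether: C9-C4 is triple on the left-hand side and double on the right-hand side, and the carbon-nitrogen double bond at C7 is single on the right-hand side. The formal charges are gone. The one group that is changed sits on C4: a bromine atom in the bromo member, a trifluoromethyl group in the trifluoromethyl member. On both sides it stands directly on C4, an atom whose bonds change, on the alkyne on the left-hand side and on the ring on the right-hand side.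

In the solvent model no structure is relaxed again: reactants and products stand as optimised in the gas phase; which member has the lower, that is the more negative, reaction energy is said only for differences above 1.0 kcal/mol; the level B3LYP-D3(BJ)/def2-SVP and electronic energy are common to the four reaction energies; one definition serves both members: right-hand side less left-hand side, taken between the separate, relaxed molecules of the two sides.

In the gas phase the reaction energy of the bromo member is -77.5 kcal/mol and that of the trifluoromethyl member -78.5 kcal/mol, 1.0 kcal/mol from each other: no lower member is named.

Taken in a conductor-like polarizable continuum model of acetonitrile, the reaction energy is -73.4 kcal/mol in the bromo member's case and -74.5 kcal/mol in the trifluoromethyl member's: a difference of 1.1 kcal/mol, and the trifluoromethyl member lies lower.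

The trifluoromethyl member's reaction energy less the bromo member's equals the energy of an exchange on paper, in which the trifluoromethyl member's reaction runs forwards and the bromo member's backwards.

The shifts from the gas phase to the conductor-like model of acetonitrile are +4.1 kcal/mol (the bromo member) and +4.0 kcal/mol (the trifluoromethyl member); the difference was -1.0 kcal/mol and becomes -1.1 kcal/mol: a change of 0.1 kcal/mol.

For this class the count runs over 545 pairs, which draw on 374 reactions: the median sizes are 4.2 kcal/mol for the shift of a reaction energy and 0.8 kcal/mol for the change of a difference; in eight pairs out of ten the change stays at 1.5 kcal/mol or less; a lower member is named in the gas phase in 468 pairs; in the conductor-like model of acetonitrile that member stays lower in 444, gives way in none, and the call is too close in 24; this pair was itself counted.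

For one more pair from the class, take the difference in the conductor-like model of acetonitrile to be its value in the gas phase: within 1.5 kcal/mol of that value eight times out of ten; in 444 of the 468 ranked pairs the lower member stays the same; single reaction energies are shifted at least twice as much, 4.2 kcal/mol against 0.8 kcal/mol in the median; the accuracy of the continuum model is not what these counts test.

Carried over unchanged, this pair's difference would be off by 0.1 kcal/mol, within the 1.5 kcal/mol allowed; the call is too close in the gas phase; in the conductor-like model of acetonitrile the lower reaction energy belongs to the trifluoromethyl member.

How often such an estimate holds was counted on some computed cases of the class; for further cases it may hold less often.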